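Start with what you can read off the drawing, the groups on and next to the reacting atoms: `C/[CH:9]=[N+:6](/C)[O-:2].FC(F)(F)[N:4]=[CH2:7]>>C[C@@H:9]1[N:6](C)[O:2][CH2:7][N:4]1C(F)(F)F`. As drawn, from left to right, this step is a 1,3-dipolar cycloaddition of a nitrone to an imine. What sits at the carbon of the nitrone? C9 carries one hydrogen and a methyl group, and it is doubly bonded to N6. N6 carries a methyl group of its own and the oxygen O2, with a formal positive charge on N6 and a formal negative charge on O2. And the imine? Its carbon C7 is a methylene end, doubly bonded to N4, and N4 carries the trifluoromethyl group. Which bonds change on the way to the product? C9-N4 forms, joining the carbon of the nitrone to the nitrogen of the imine. O2-C7 forms as well, joining the oxygen of the nitrone to the methylene carbon. C9-N6 drops to a single bond, and N4-C7 drops to a single bond. What do you get? A neutral five-membered ring, in which C9 is a stereocentre bearing hydrogen, a methyl group, N4 and N6. A solvent model enters by single points alone, on the geometries optimised in the gas phase; the zero of every barrier is the separated molecules; the level is B3LYP-D3(BJ)/def2-SVP throughout, and the kind of energy is electronic. For this step the calculation gives a barrier of 3.0 kcal/mol in the gas phase and of 4.0 kcal/mol in a conductor-like polarizable continuum model of toluene, and the shift is +1.0 kcal/mol. With 63 steps of this class counted, this change of medium moves the barrier by +1.9 kcal/mol in the median; +1.2 kcal/mol to +2.5 kcal/mol covers eight of ten steps; this step, itself counted, lies below that span. Where a further step of this class comes in, its barrier in the gas phase plus 1.9 kcal/mol stands for the one in the conductor-like model of toluene, in most cases within 0.7 kcal/mol, the farthest that the span runs from its median; such a margin leaves the continuum model's own error aside. On the present step 3.0 kcal/mol plus 1.9 kcal/mol comes out at 4.9 kcal/mol; the barrier computed in the conductor-like model of toluene is 4.0 kcal/mol, so that 0.9 kcal/mol lies between the two, outside the margin; had nothing been added, 1.0 kcal/mol would lie between the two.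

How often such an estimate holds was counted on some computed cases of the class; for further cases it may hold less often.

The path computed for this step runs through the exo saddle point, though the endo one is lower in energy.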